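`c1ccc(C[C@H:4]([CH:5]=[CH2:3])[S:7][C:8]#[N:9])cc1>>c1ccc(C/[CH:4]=[CH:5]/[CH2:3][N:9]=[C:8]=[S:7])cc1`

`C1CCC([C@@H:4]([CH:5]=[CH2:3])[S:7][C:8]#[N:9])C1>>C1CCC(/[CH:4]=[CH:5]/[CH2:3][N:9]=[C:8]=[S:7])C1`

The pair shown is made of two reactions of a single class: from left to right as drawn, a [3,3]-sigmatropic rearrangement of an allylic cyanate or thiocyanate to an isocyanate or isothiocyanate each time.

Both reactions have the same working part: a chain of three carbons, C4, C5 and C3, with a thiocyanate group on C4. On the left-hand side of each reaction, C4 carries S7, S7 carries the cyano group made of C8 and N9, and C4 also carries the vinyl group made of C5 and C3. On the right-hand side of each stands an isothiocyanate: N9 is bonded to the end carbon C3, and N9, C8 and S7 form an unbroken row joined by two double bonds. The right-hand side has the new bond N9-C3, and the bond S7-C4 is gone. C4-C5 rises to a double bond, and C5-C3 drops to a single bond. C8-S7 rises to a double bond, and N9-C8 goes from triple to double. The one group that differs stands on C4. In the benzyl member it is a methylene carbon carrying a phenyl ring, which puts one carbon between that ring and C4. In the cyclopentyl member it is a ring of five carbons, bonded to C4 through one of its own ring carbons. On the left-hand side, this group shares C4 with S7. On the right-hand side, it stands on the same atom, now a carbon of the double bond C4-C5.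

One definition serves both members: right-hand side less left-hand side, taken between the reactant and the product, each at its lowest located minimum; the four numbers rest on the structures optimised at B3LYP-D3(BJ)/def2-SVP, on which the harmonic frequencies are computed at the same level; the four reaction energies are computed at B3LYP-D3(BJ)/def2-SVP for the gas phase; reaction energies are ranked with their signs, the more negative being the lower, and not ranked at 1.0 kcal/mol or less apart; in the free energies the temperature is 298.15 K and each molecule is an ideal gas at 1 atm. The benzyl member's reaction energy in electronic energy amounts to -12.0 kcal/mol, the cyclopentyl member's to -12.3 kcal/mol: a difference of 0.3 kcal/mol, too close to call. In free energy the reaction energy of the benzyl member is -11.4 kcal/mol and that of the cyclopentyl member -12.8 kcal/mol; the difference comes to 1.4 kcal/mol, and the lower value belongs to the cyclopentyl member. The cyclopentyl member's reaction energy less the benzyl member's equals the energy of an exchange on paper, in which the cyclopentyl member's reaction runs forwards and the benzyl member's backwards. The benzyl member's reaction energy shifts by +0.6 kcal/mol between electronic energy and free energy; the cyclopentyl member's shifts by -0.5 kcal/mol: the difference goes from -0.3 kcal/mol to -1.4 kcal/mol, a change of 1.1 kcal/mol. In this class, where 205 pairs of 147 reactions are counted, the median shift of a reaction energy is 0.6 kcal/mol in size, the median change of a difference 0.7 kcal/mol; eight in ten differences change by 1.3 kcal/mol or less; a lower member is named in electronic energy in 151 pairs; in free energy that member stays lower in 121, gives way in none, and the call is too close in 30; this pair was itself counted. Given a further pair from this class, take the difference as it stands in electronic energy and use that value in free energy: eight pairs out of ten stay within 1.3 kcal/mol; the lower member stays the lower in 121 of 151 pairs that can be ranked; for a single reaction energy the median shift, 0.6 kcal/mol, is not above the 0.7 kcal/mol by which a difference changes; whether the harmonic treatment is right in itself, these counts do not say. In this pair the difference changes by 1.1 kcal/mol, within the rule's 1.3 kcal/mol; no ranking can be given in electronic energy; in free energy the cyclopentyl member is the lower.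

How often such an estimate holds was counted on some computed cases of the class; for further cases it may hold less often.

For steps of this kind the more reliable ωB97M-V/def2-TZVP puts the electronic reaction energy about 6 kcal/mol higher than B3LYP-D3(BJ)/def2-SVP does.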